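`C/[CH:6]=[CH:9]/[CH:4]=[CH2:3].O=C1C=C(Br)C(=O)[CH:1]=[CH:7]1>>C[C@@H:6]1[CH:9]=[CH:4][CH2:3][C@H:1]2C(=O)C(Br)=CC(=O)[C@@H:7]12`

`Br/[CH:6]=[CH:9]/[CH:4]=[CH2:3].O=C1C=C(Br)C(=O)[CH:1]=[CH:7]1>>O=C1C=C(Br)C(=O)[C@H:1]2[CH2:3][CH:4]=[CH:9][C@H:6](Br)[C@@H:7]12`

Read from left to right, both reactions drawn here are of one class: each is a Diels-Alder reaction.

The one change between the two structures is the group on C6 of the diene: the methyl member carries a methyl group there, the bromo member a bromine atom. Everything else in the drawings is shared. Each diene is an open chain of four carbons with double bonds at C3-C4 and C9-C6, joined through C4-C9; C3 is a bare methylene end and C6 is the substituted end. The partner in both reactions is a bromobenzoquinone: a six-membered ring with two ketone carbonyls, one ring double bond bearing a bromine atom, and the other, C1-C7, bearing two hydrogens. A carbonyl carbon separates the bromine-bearing carbon from C1.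

Two bonds form, C3-C1 and C6-C7, and no link between two atoms is lost outright. In the same step C3-C4, C9-C6 and C1-C7 each drop to a single bond, and C4-C9 rises to a double bond. The varied group sits directly on a reacting atom: C6, the diene end that takes the new bond to C7.

Each product is a fused bicycle, with a new six-membered ring of C3, C4, C9, C6, C7 and C1 sharing C1-C7 with the old quinone ring. The new ring has its one double bond at C4-C9, a methylene at C3 and the varied group on C6. The old ring keeps both carbonyls and its bromine-bearing double bond.

For either member a barrier is the height above the separated molecules; every barrier below is an electronic energy in the gas phase; which barrier is the lower is said only for gaps over 1.0 kcal/mol; both levels use one set of geometries, optimised at B3LYP-D3(BJ)/def2-SVP.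

The barriers at B3LYP-D3(BJ)/def2-SVP are 6.6 kcal/mol for the methyl member and 10.0 kcal/mol for the bromo member; the gap is 3.4 kcal/mol, and the lower barrier is the methyl member's.

At ωB97M-V/def2-TZVP the barrier is 14.0 kcal/mol for the methyl member and 17.2 kcal/mol for the bromo member; between the two lies a gap of 3.2 kcal/mol, the methyl member being the lower.

The methyl member's barrier moves by +7.4 kcal/mol from B3LYP-D3(BJ)/def2-SVP to ωB97M-V/def2-TZVP, the bromo member's by +7.2 kcal/mol; the gap, the bromo member's barrier less the methyl member's, goes from +3.4 kcal/mol to +3.2 kcal/mol: a move of 0.2 kcal/mol.

Among 3,504 counted pairs that 3,747 reactions of the class form, the same change of level moves a barrier by 6.8 kcal/mol in the median and a pair's gap by 0.4 kcal/mol, sizes without sign; eight of ten gaps move by 0.8 kcal/mol or less; 2,050 of the pairs have a gap that is called at B3LYP-D3(BJ)/def2-SVP: at ωB97M-V/def2-TZVP the order is kept in 1,708 of these, turned round in 3 and too close to call in 339; the count takes in this pair too.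

Turning to a further pair of the class, take the gap at B3LYP-D3(BJ)/def2-SVP as the estimate of the gap at ωB97M-V/def2-TZVP, usually to within 0.8 kcal/mol; a barrier by itself moves by 6.8 kcal/mol in the median, at least twice as far as a gap (0.4 kcal/mol); the 0.8 kcal/mol comes from the spread of the gaps' moves and says nothing of the error of either level.

This pair's own move of the gap, 0.2 kcal/mol, lies within the 0.8 kcal/mol that covers eight cases of ten; the pair's order holds: the methyl member has the lower barrier at B3LYP-D3(BJ)/def2-SVP and at ωB97M-V/def2-TZVP.

How often such an estimate holds was counted on some computed cases of the class; for further cases it may hold less often.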